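How much does the barrier of this step depend on the level of theory, once the saddle point has been found?

Start with the structures, and take the reaction as drawn: `C/[CH:3]=[CH:1]\O.N[CH:9]=[O:8]>>C[CH:3]1[O:8][CH:9](N)[CH:1]1O`. On the left, C3 carries a methyl group and C1 carries a hydroxyl group, and these two carbons share a double bond. In the second molecule, C9 carries an amino group and a hydrogen and is doubly bonded to O8. On the right, the methyl group sits on C3, the hydroxyl group on C1 and the amino group on C9, all of them now on one ring. Reading across the arrow, the C1-C9 bond forms and the C3-O8 bond forms. C1-C3 drops to a single bond, and C9-O8 drops to a single bond. At the saddle point the reacting atoms form a ring of four atoms.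

That saddle point and the minima on both sides were optimised at B3LYP-D3(BJ)/def2-SVP in gas phase. Each of the other levels is a single point on those geometries, with the structures left as they stand. Two questions stand open. How high is the barrier at each level? And by how much, and in which direction, does each single point differ from the level of the optimisation?

Barriers are counted from the separated molecules; unless something else is named they are given in electronic energy, in the gas phase, at B3LYP-D3(BJ)/def2-SVP. Starting from the level of the optimisation, the step costs a barrier of 59.7 kcal/mol in electronic energy above the separated molecules at B3LYP-D3(BJ)/def2-SVP in the gas phase. The single point that keeps the basis set gives a barrier of 64.5 kcal/mol in electronic energy above the separated molecules at B3LYP/def2-SVP//B3LYP-D3(BJ)/def2-SVP in the gas phase. The single point with another functional and another basis set brings a barrier of 62.9 kcal/mol in electronic energy above the separated molecules at M06-2X/def2-TZVP//B3LYP-D3(BJ)/def2-SVP in the gas phase.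

Now take the two single points in turn, in the same order. Going from B3LYP-D3(BJ)/def2-SVP to B3LYP/def2-SVP//B3LYP-D3(BJ)/def2-SVP, in electronic energy in the gas phase, raises the barrier, counted from the separated molecules, by 4.8 kcal/mol. For the second single point, going from B3LYP-D3(BJ)/def2-SVP to M06-2X/def2-TZVP//B3LYP-D3(BJ)/def2-SVP, in electronic energy in the gas phase, raises the barrier, counted from the separated molecules, by 3.2 kcal/mol.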